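On seeing the two reactants, `[H]/N=C\C` and `[H]/N=C(/C)N(C)N`, the forecaster thought of a four-centre exchange. As drawn, the reaction is `[H]/N=[CH:6]\C.[H]/N=[C:8](/C)[N:1](C)N>>C[NH:1]N.[H]/N=[C:8](C)\[C:6](C)=N\[H]`. H6 sits on the imine carbon C6 of the first molecule. N1 is the methyl-bearing nitrogen of the second molecule, bonded to the imine carbon C8 and to an amino group. Between reactants and products two bonds form and two break: C8-C6 forms, N1-H6 forms, C6-H6 breaks, and N1-C8 breaks. The products are `CNN` and `[H]/N=C(C)\C(C)=N\[H]`, and the four reacting atoms make a ring of four at the saddle point.

The forecaster reasoned that exchanging a strong bond between carbon and hydrogen against a single bond between carbon and nitrogen should be intrinsically costly. It reasoned that the lone pair on N1 would be tied up in conjugation with the neighbouring imine unit, and that this would raise the price of taking up the hydrogen. The forecaster judged that the imine nitrogens would help the emerging diimine but would do little for the barrier. From this it expected a barrier of the kind it associated with exchange of sigma bonds between closed-shell molecules. As to geometry, the forecaster pictured H6 in a bridging position between C6 and N1, so that the bond from C6 to H6 should be stretched beyond its normal length. It argued that the new bond between C8 and C6 would have to be substantially made to compensate C8 for the loss of N1. The forecaster concluded that the transition state would be central.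

Bond orders (Wiberg, IAO basis) and IAO charges are ours, at B3LYP-D3(BJ)/def2-SVP on the geometries of the RGD1 data set. The saddle point and the energies are that set's own: electronic energies at B3LYP-D3/TZVP in the gas phase, each side as the set optimised it, each molecule on its own. The set assigned the saddle point to this reaction with a trained classifier, and it reports no path followed from it at a DFT level.

The geometry of the four-membered ring comes first, beginning with the new carbon-carbon contact. The optimised saddle point has C8-C6 measuring 2.45 Å at the transition state. On this distance, the forecast of 2.05 Å for C8-C6 was 0.40 Å too short. The bond order belonging to that contact is reported as a C8-C6 bond order of 0.21.

Next is the bond that gives up the hydrogen. The same structure shows C6-H6 measuring 1.96 Å. The forecast of 1.40 Å for C6-H6 was 0.56 Å too short. The other two sides of the ring complete the picture: the calculation places N1-H6 measuring 1.06 Å and N1-C8 measuring 1.57 Å.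

How far has each of the four bonds come in terms of bond order? For the pair that involves the hydrogen, C6-H6 stands at 87% of its change in bond order, and N1-H6 stands at 78% of its change in bond order. For the pair between heavy atoms, C8-C6 stands at 22% of its change in bond order, and N1-C8 stands at 26% of its change in bond order. Set against each other, at the transition state, C8-C6 is less advanced than C6-H6, and N1-H6 is further along than N1-C8 at the transition state. The unevenness among the four is expressed by a synchronicity of 0.63 at the transition state. Over the whole set, the four forming and breaking bonds have made 53% of their change in bond order on average at the transition state. Regarding the position of the saddle point between the two sides, the blind forecast that the transition state would be central holds: this is a central transition state.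

The energies remain. What the data set shows for the balance between the two sides is a reaction energy that comes to 5.6 kcal/mol. For the back reaction it has a 66.3 kcal/mol reverse barrier above the separate products. In the forward direction the saddle point corresponds to a barrier of 71.8 kcal/mol above the separate reactants. Here the blind forecast of 55.0 kcal/mol for the barrier was 16.8 kcal/mol too low.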